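A: The forecaster had the structures, the bonds that change, the level and the medium, and it had no number of the calculation. The step it looked at is this: `CCC(=O)c1c[cH:5][cH:10][cH:9][c:3]1[O:1][CH2:8][CH:4]=[CH2:2]>>CCC(=O)C1=C[CH:5]=[CH:10][C@H:9]([CH2:2][CH:4]=[CH2:8])[C:3]1=[O:1]`.

B: Read me the drawing.

A: The ring is a six-membered carbon ring. C3 carries the ether oxygen O1, and O1 carries the allyl chain C8, C4, C2. The propanoyl group stands on the ring carbon next to C3, and C9 is the ring carbon on the other side of C3, with a hydrogen on it. C9-C2 forms and O1-C8 breaks. C3-O1 rises to a double bond, C8-C4 rises to a double bond, and C4-C2 drops to a single bond. In the product C3 is a ring carbonyl carbon, and C9 bears both its hydrogen and the allyl group.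

A: The step drawn here, read from left to right, is a Claisen-type [3,3]-sigmatropic rearrangement of an allyl vinyl or allyl aryl ether, sulfide or amine.

B: What did the forecaster make of the height of the climb?

A: The forecaster reasoned that the ring would lose its benzene character in the product. It expected a barrier above that of a simple aliphatic case for that reason. The forecaster thought the propanoyl group would draw density from O1 and should push the barrier up a little. It judged that effect small with C9 meta to the acyl group.

B: And the two bonds at the transition state?

A: The forming C9-C2 bond should be loose. The breaking O1-C8 bond should be stretched well past its normal length. The forecaster judged both bonds partial and of comparable change, and it concluded that the transition state would be central.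

B: Now the calculation. Start with the climb.

A: The setting, unless another is named: electronic energy, ωB97M-V/def2-TZVP//B3LYP-D3(BJ)/def2-SVP, the gas phase, with a barrier measured from the minimum at the reactant end of the path. The calculation gives a barrier of 38.2 kcal/mol at ωB97M-V/def2-TZVP//B3LYP-D3(BJ)/def2-SVP in the gas phase, in electronic energy, above the minimum at the reactant end of the path. The blind forecast of 32.0 kcal/mol for the barrier in electronic energy above the minimum at the reactant end of the path at ωB97M-V/def2-TZVP//B3LYP-D3(BJ)/def2-SVP in the gas phase proved 6.2 kcal/mol too low.

B: And the balance of the whole step?

A: Here the computed figure is a reaction energy of 8.5 kcal/mol at ωB97M-V/def2-TZVP//B3LYP-D3(BJ)/def2-SVP in the gas phase, in electronic energy, between the minima at the two ends of the path.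

B: What does the transition state look like?

A: The atoms O1, C3, C9, C2, C4 and C8 form a six-membered ring at the transition state, in a chair shape. The bond orders are of Wiberg's kind, in the IAO basis and the charges are IAO charges, at B3LYP-D3(BJ)/def2-SVP. The two drawn bonds stand at a bond order of 0.35 for C9-C2 at the transition state and a bond order of 0.28 for O1-C8. The bonds around them show a bond order of 1.45 for C3-O1, a bond order of 1.51 for C8-C4 and a bond order of 1.43 for C4-C2. Within the carbon ring, the optimised structure has a bond order of 1.17 for C9-C3, a bond order of 1.28 for C9-C10 and a bond order of 1.54 for C10-C5.

B: How far have the two drawn bonds come?

A: C9-C2 has covered 37% of the way to its product bond order, and O1-C8 has covered 70% of the way to its product bond order. By this measure the two changes lie further apart than the forecaster expected when it judged them comparable. On average the two forming and breaking bonds stand at 54% of their change in bond order. The blind forecast that the transition state would be central holds: this is a central transition state.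

B: And the course of the change along the path?

A: At the transition state, C9-C2 is less advanced than O1-C8, and along the path the bonds change in one stage.

B: How do the charges move between the reactant and the transition state?

A: At the oxygen, the calculation assigns a charge of -0.33 e on O1 at the reactant end of the path and a charge of -0.45 e on O1 at the transition state. At the allyl carbon that leaves it, the values are a charge of -0.04 e on C8 at the reactant end of the path and a charge of -0.14 e on C8 at the transition state. The ring carbon of the new bond has a charge of -0.20 e on C9 at the reactant end of the path and a charge of -0.15 e on C9 at the transition state. Its allyl partner has a charge of -0.28 e on C2 at the reactant end of the path and a charge of -0.20 e on C2 at the transition state.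

B: That leaves the lengths, beginning with the new bond.

A: The calculation shows C9-C2 measuring 1.57 Å at the product end of the path and C9-C2 measuring 2.23 Å at the transition state. The forecast of 2.25 Å for C9-C2 proved 0.02 Å too long, which counts as a hit.

B: And the bond that breaks?

A: The computed geometry has O1-C8 measuring 1.42 Å at the reactant end of the path and O1-C8 measuring 2.14 Å at the transition state. The forecast of 2.05 Å for O1-C8 proved 0.09 Å too short, which counts as a hit.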